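A: On the left of `COc1ccccc1[C@@H:3]([CH3:9])[O:1][CH:5]=[O:4]>>COc1ccccc1[CH:3]=[CH2:9].[O:1]=[CH:5][OH:4]`, C3 carries the ortho-methoxyphenyl ring, the methyl carbon C9 and the formate oxygen O1, and the formyl carbon C5 bears the carbonyl oxygen O4.

B: And on the right?

A: The same ring now carries a vinyl group, and formic acid stands beside it, with the former H9 on O4.

B: So which bonds change?

A: H9-C9 breaks, H9-O4 forms and C3-O1 breaks. C9-C3 rises to a double bond, O1-C5 rises to a double bond, and C5-O4 drops to a single bond. The reacting atoms form a ring of six atoms at the transition state.

A: The step drawn here, read from left to right, is an ester pyrolysis (syn elimination of an acid from a carboxylic or carbonic ester).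

B: What would one expect from these groups?

A: The forecaster reasoned that C3 would develop some positive character as C3-O1 lengthened. It expected the benzylic position and the methoxy group on the ring to stabilise the transition state relative to a simple alkyl ester. The forecaster thought a formate should eliminate slightly more easily than an acetate. It guessed a barrier clearly below that of a plain secondary alkyl acetate.

B: And the balance of the whole step?

A: The forecaster reasoned that trading a carbon-oxygen single bond and a carbon-hydrogen bond for an oxygen-hydrogen bond and a carbon-carbon pi bond would be close to thermoneutral. It expected that trade to be somewhat uphill. Conjugation of the new double bond with the ring should add some stabilisation to the product. The forecaster concluded that the step should still be endothermic.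

B: Then how high is the climb?

A: One convention throughout: energies are given in electronic energy at ωB97M-V/def2-TZVP//B3LYP-D3(BJ)/def2-SVP in the gas phase, unless something else is named, and a barrier is counted from the reactant at its lowest located minimum. The calculation arrives at a barrier of 49.2 kcal/mol in electronic energy above the reactant at its lowest located minimum at ωB97M-V/def2-TZVP//B3LYP-D3(BJ)/def2-SVP in the gas phase.

A: The blind forecast of 40.0 kcal/mol for the barrier in electronic energy above the reactant at its lowest located minimum at ωB97M-V/def2-TZVP//B3LYP-D3(BJ)/def2-SVP in the gas phase was 9.2 kcal/mol too low.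

B: What other starting point is there?

A: The path itself supplies a barrier of 43.5 kcal/mol in electronic energy above the minimum at the reactant end of the path at ωB97M-V/def2-TZVP//B3LYP-D3(BJ)/def2-SVP in the gas phase.

B: And with the same geometries at other levels?

A: On the geometries optimised at B3LYP-D3(BJ)/def2-SVP, the saddle point's and those of the minima on both sides, the barrier in electronic energy above the reactant at its lowest located minimum in the gas phase comes to 43.0 kcal/mol at B3LYP-D3(BJ)/def2-SVP, 51.8 kcal/mol at M06-2X/6-311+G(d,p), 45.1 kcal/mol at PBE0-D3(BJ)/def2-TZVP, 48.0 kcal/mol at ωB97X-D/def2-TZVP and 49.2 kcal/mol at ωB97M-V/def2-TZVP.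

B: How large is each shift from the geometry's own level?

A: In electronic energy in the gas phase, the change from B3LYP-D3(BJ)/def2-SVP to PBE0-D3(BJ)/def2-TZVP//B3LYP-D3(BJ)/def2-SVP raises the barrier, counted from the reactant at its lowest located minimum, by 2.1 kcal/mol. Next, in electronic energy in the gas phase, the change from B3LYP-D3(BJ)/def2-SVP to ωB97X-D/def2-TZVP//B3LYP-D3(BJ)/def2-SVP raises the barrier, counted from the reactant at its lowest located minimum, by 5.0 kcal/mol. And in electronic energy in the gas phase, the change from B3LYP-D3(BJ)/def2-SVP to M06-2X/6-311+G(d,p)//B3LYP-D3(BJ)/def2-SVP raises the barrier, counted from the reactant at its lowest located minimum, by 8.8 kcal/mol.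

B: Where does the step lead?

A: The path ends on a reaction energy in electronic energy between the minima at the two ends of the path at ωB97M-V/def2-TZVP//B3LYP-D3(BJ)/def2-SVP in the gas phase that comes to 5.5 kcal/mol. The geometry's own level has a reaction energy in electronic energy between the minima at the two ends of the path at B3LYP-D3(BJ)/def2-SVP in the gas phase that comes to 3.4 kcal/mol. Separation brings a reaction energy in electronic energy between the separate, relaxed molecules of the two sides at ωB97M-V/def2-TZVP//B3LYP-D3(BJ)/def2-SVP in the gas phase that comes to 19.2 kcal/mol.

A: The blind forecast of 8.0 kcal/mol for the reaction energy in electronic energy between the separate, relaxed molecules of the two sides at ωB97M-V/def2-TZVP//B3LYP-D3(BJ)/def2-SVP in the gas phase was 11.2 kcal/mol too low.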